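Which bonds have to be made and broken in `COC(=O)[C@:5]1([N+:2](=[O:7])[O-:6])CCCCC[CH2:9]1>>COC(=O)[C:5]1=[CH:9]CCCCC1.[N:2](=[O:7])[OH:6]`, and what barrier does the calculation give for this step? As drawn, from left to right, this step is a five-centre loss of nitrous acid from a nitroalkane. The bond to be made is H9-O6; the bonds to be broken are H9-C9 and C5-N2. The reactant is a methyl ester built on a seven-membered carbocycle. C5 is a ring carbon with no hydrogen: it carries the ester group and the nitro group, and its ring neighbours are C9 and a methylene carbon. N2 bears O6 and O7, with the formal positive charge on N2 and the formal negative charge on O6. C9 is a ring methylene carbon, and H9 is one of its two hydrogens. H9 passes from C9 to O6, and N2 leaves C5 with both its oxygens. C9-C5 rises to a double bond. The products are nitrous acid, with the former H9 on O6 and no formal charge on N2 or O6, and the cycloalkene ester, with the ester group on the alkene carbon C5 and one hydrogen on C9. Nothing was optimised in a solvent model: the gas-phase geometries are kept, and the energy in such a model is computed on them as they are; every barrier here is an electronic energy at B3LYP-D3(BJ)/def2-SVP; barriers are heights above the reactant at its lowest located minimum. This step's barrier stands at 38.4 kcal/mol in a conductor-like polarizable continuum model of acetonitrile and at 38.6 kcal/mol in the SMD (solvation model based on density) continuum model of acetonitrile, and the shift is +0.2 kcal/mol. Looking at all 74 counted steps of this class, this change of model moves the barrier by +0.4 kcal/mol in the median; +0.1 kcal/mol to +0.7 kcal/mol covers eight of ten steps; this step is one of the counted; it lies within that span. If a further step of this class is in question, the barrier in the SMD model of acetonitrile is estimated as the one in the conductor-like model of acetonitrile plus 0.4 kcal/mol; the margin that goes with the estimate is 0.3 kcal/mol, the farthest that the span runs from its median; the margin tells how well the one model's barrier can stand in for the other's, nothing on either model's accuracy; more than half of the median shift is margin here (0.3 kcal/mol of 0.4 kcal/mol): the direction carries to a further step, the size much less so. This step's barrier by the rule is 38.4 kcal/mol plus 0.4 kcal/mol, which is 38.8 kcal/mol, beside 38.6 kcal/mol computed in the SMD model of acetonitrile, and that leaves 0.2 kcal/mol, inside the margin; the barrier in the conductor-like model of acetonitrile, left as it is, lies just as far from the value computed in the SMD model of acetonitrile, 0.2 kcal/mol.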